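Look first at what hangs on the reacting atoms. In `N#C[C:6]#[N+:2][O-:8]` a cyano group sits on C6, and C6 is joined through N2 to O8, which carries the formal negative charge. In `CO/[CH:3]=[CH:7]\C` the methoxy group sits on C3 and a methyl group on C7, on the same side of the double bond. Which bonds must be made? C6-C7 forms and O8-C3 forms, so a ring closes, and you get `CO[C@H:3]1[O:8][N:2]=[C:6](C#N)[C@H:7]1C`. At the transition state the reacting atoms form a ring of five atoms.

How high would you put the climb, with the structures alone in front of you? The forecaster reasoned that the cyano group should bring down the empty orbital of the one partner and that the methoxy group should push up the filled orbital of the other. It reasoned that such a pairing should react easily. Against that, the forecaster thought that the methyl group next to the cyano-bearing carbon would slow the addition somewhat. For the reaction energy, the forecaster argued that two pi bonds would be traded for two sigma bonds and that the first partner should start out high in energy. It expected the new ring and the lost conjugation of the enol ether to take some of that back.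

Now we need a convention: energies are given in electronic energy at ωB97M-V/def2-TZVP//B3LYP-D3(BJ)/def2-SVP in the gas phase, unless something else is named, and a barrier is counted from the separated molecules. With that fixed, the saddle point stands at a barrier of 8.7 kcal/mol in electronic energy above the separated molecules at ωB97M-V/def2-TZVP//B3LYP-D3(BJ)/def2-SVP in the gas phase. On the height of the climb, the blind forecast of 12.0 kcal/mol for the barrier in electronic energy above the separated molecules at ωB97M-V/def2-TZVP//B3LYP-D3(BJ)/def2-SVP in the gas phase lies 3.3 kcal/mol over the calculated value. Across the whole step the calculation finds a -58.6 kcal/mol reaction energy in electronic energy between the separate, relaxed molecules of the two sides at ωB97M-V/def2-TZVP//B3LYP-D3(BJ)/def2-SVP in the gas phase. The blind forecast of -45.0 kcal/mol for the reaction energy in electronic energy between the separate, relaxed molecules of the two sides at ωB97M-V/def2-TZVP//B3LYP-D3(BJ)/def2-SVP in the gas phase lies 13.6 kcal/mol over the calculated value.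

From where else can you count? The two partners form a complex on the way in, and from there you have a barrier of 13.9 kcal/mol in electronic energy above the complex of the two partners at ωB97M-V/def2-TZVP//B3LYP-D3(BJ)/def2-SVP in the gas phase. At the level of the geometry itself, counted from the complex of the two partners the barrier in electronic energy at B3LYP-D3(BJ)/def2-SVP in the gas phase is 6.9 kcal/mol higher than counted from the separated molecules. One caution: in a basis of this size each partner borrows the other's basis functions once the two are close, which lowers the complex and the transition state by a few kcal/mol against the separated molecules (basis-set superposition).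

What do other levels say about the same geometries? Set side by side, the barrier in electronic energy above the separated molecules in the gas phase, always with the saddle point and the minima on both sides as optimised at B3LYP-D3(BJ)/def2-SVP, comes to 4.2 kcal/mol at B3LYP-D3(BJ)/def2-SVP, 8.4 kcal/mol at B3LYP/6-31G(d), 5.8 kcal/mol at B3LYP-D3(BJ)/def2-TZVP, 8.2 kcal/mol at ωB97X-D/6-311+G(d,p) and 8.7 kcal/mol at ωB97M-V/def2-TZVP. Read as shifts, going from B3LYP-D3(BJ)/def2-SVP to B3LYP-D3(BJ)/def2-TZVP//B3LYP-D3(BJ)/def2-SVP, in electronic energy in the gas phase, raises the barrier, counted from the separated molecules, by 1.6 kcal/mol, and going from B3LYP-D3(BJ)/def2-SVP to ωB97X-D/6-311+G(d,p)//B3LYP-D3(BJ)/def2-SVP, in electronic energy in the gas phase, raises the barrier, counted from the separated molecules, by 4.0 kcal/mol. With the remaining level, going from B3LYP-D3(BJ)/def2-SVP to B3LYP/6-31G(d)//B3LYP-D3(BJ)/def2-SVP, in electronic energy in the gas phase, raises the barrier, counted from the separated molecules, by 4.2 kcal/mol.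

And a surrounding medium? For acetonitrile, going from the gas phase to the SMD (solvation model based on density) continuum model of acetonitrile at B3LYP-D3(BJ)/def2-SVP, in electronic energy, moves the barrier, counted from the separated molecules, by 0.7 kcal/mol, which counts as about the same. For toluene, going from the gas phase to the SMD (solvation model based on density) continuum model of toluene at B3LYP-D3(BJ)/def2-SVP, in electronic energy, raises the barrier, counted from the separated molecules, by 1.1 kcal/mol.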